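In the reactant `[CH2:2]=[CH:1][CH-:10][O:6][CH2:3][CH:5]=[CH2:4]` the formally anionic carbon C10 stands between the ether oxygen O6 and a vinyl group made of C1 and C2. On the other side of O6 hangs an allyl group, with the methylene C3 bonded to oxygen and the unsubstituted terminal alkene carbon C4 at its outer end. To reach the product `[CH2:2]=[CH:1][C@@H:10]([O-:6])[CH2:4][CH:5]=[CH2:3]`, C4-C10 forms and C3-O6 breaks. Within the allyl unit C4-C5 drops to a single bond and C5-C3 rises to a double bond. The formal negative charge passes from C10 to O6, and the reacting atoms C10, O6, C3, C5 and C4 make up a ring of five atoms at the transition state.

From these structures the forecaster reasoned that a nucleophilic carbon attacking while the oxygen leaves as an alkoxide should make for an easy electron flow. It reasoned that the vinyl group would spread the charge of the starting anion over C10 and C2 and would thereby add something to the climb. The forecaster expected no penalty at the unsubstituted alkene end. For the reaction energy, the forecaster argued that an oxygen-centred anion should be more stable than an allylic carbanion in the gas phase. It thought that the new carbon-carbon bond would replace an ether bond of like strength, so that the step should release considerable energy.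

A convention is needed at this point: energies are given in electronic energy at ωB97M-V/def2-TZVP//B3LYP-D3(BJ)/def2-SVP in the gas phase, unless something else is named, and a barrier is counted from the reactant at its lowest located minimum. For the saddle point the calculation gives a barrier of 5.5 kcal/mol in electronic energy above the reactant at its lowest located minimum at ωB97M-V/def2-TZVP//B3LYP-D3(BJ)/def2-SVP in the gas phase. On the height of the climb, the blind forecast of 12.0 kcal/mol for the barrier in electronic energy above the reactant at its lowest located minimum at ωB97M-V/def2-TZVP//B3LYP-D3(BJ)/def2-SVP in the gas phase came out 6.5 kcal/mol too high. For the whole step the calculation gives a reaction energy of -33.9 kcal/mol in electronic energy between the separate, relaxed molecules of the two sides at ωB97M-V/def2-TZVP//B3LYP-D3(BJ)/def2-SVP in the gas phase. On that quantity, the blind forecast of -30.0 kcal/mol for the reaction energy in electronic energy between the separate, relaxed molecules of the two sides at ωB97M-V/def2-TZVP//B3LYP-D3(BJ)/def2-SVP in the gas phase came out 3.9 kcal/mol too high.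

The same saddle point carries other numbers when the level is changed, and the calculations find that on this one geometry the barrier in electronic energy above the reactant at its lowest located minimum in the gas phase comes to 1.6 kcal/mol at B3LYP-D3(BJ)/def2-SVP, 5.2 kcal/mol at M06-2X/def2-SVP, 2.4 kcal/mol at PBE0-D3(BJ)/def2-TZVP and 5.5 kcal/mol at ωB97M-V/def2-TZVP. Against the level of the geometry itself, going from B3LYP-D3(BJ)/def2-SVP to M06-2X/def2-SVP//B3LYP-D3(BJ)/def2-SVP, in electronic energy in the gas phase, raises the barrier by 3.6 kcal/mol. By the same reckoning, going from B3LYP-D3(BJ)/def2-SVP to PBE0-D3(BJ)/def2-TZVP//B3LYP-D3(BJ)/def2-SVP, in electronic energy in the gas phase, moves the barrier by 0.8 kcal/mol, which counts as about the same. The medium comes next, where the calculation finds that going from the gas phase to a conductor-like polarizable continuum model of toluene at B3LYP-D3(BJ)/def2-SVP, in electronic energy, raises the barrier by 1.3 kcal/mol. For the second continuum, going from the gas phase to a conductor-like polarizable continuum model of acetonitrile at B3LYP-D3(BJ)/def2-SVP, in electronic energy, raises the barrier by 2.6 kcal/mol.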